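`C[c:8]1[n:1][n:4](Cc2ccccc2)[c:3](=O)[o:2]1>>C[C:8]#[N+:1][N-:4]Cc1ccccc1.O=[C:3]=[O:2]`

`C[c:8]1[n:1][n:4](-c2ccc(Cl)cc2)[c:3](=O)[o:2]1>>C[C:8]#[N+:1][N-:4]c1ccc(Cl)cc1.O=[C:3]=[O:2]`

The two reactions shown share their class: either one, taken from left to right as drawn, is a loss of carbon dioxide from a 1,3,4-oxadiazol-2(3H)-one to a nitrile imine.

One change separates the two: the group on N4, benzyl in the benzyl member and 4-chlorophenyl in the 4-chlorophenyl member. The left-hand side of each member is one molecule, a five-membered ring of C8, N1, N4, C3 and O2, with a methyl group on C8 and a carbonyl oxygen on C3. The right-hand side is two molecules: carbon dioxide, holding C3, O2 and the carbonyl oxygen, and an open chain running from the methyl group through C8 and N1 to N4. In both members C8-O2 breaks and N4-C3 breaks. C3-O2 rises to a double bond. C8-N1 is a triple bond on the right-hand side, where N1 carries a positive formal charge and N4 a negative one. No new bond joins two atoms that are unbonded on the left-hand side. In the benzyl member a methylene carbon stands on N4 and carries the phenyl ring, one atom further off. In the 4-chlorophenyl member a ring carbon stands directly on N4, with the chlorine at the opposite end of the ring. On the left-hand side the group sits on N4, an atom whose bond breaks, next to C3 and N1. On the right-hand side it sits on N4 at the chain end, next to N1.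

Reaction energies are ranked with their signs, the more negative being the lower, and not ranked at 1.0 kcal/mol or less apart; neither the level nor the medium changes: each number is a reaction energy at B3LYP-D3(BJ)/def2-SVP in the gas phase; either member's reaction energy is a difference between the separate, relaxed molecules of the two sides: right-hand side less left-hand side; the same structures, optimised at B3LYP-D3(BJ)/def2-SVP, are used for both kinds of energy, and the harmonic frequencies come from that level; in the free energies the temperature is 298.15 K and each molecule is an ideal gas at 1 atm; where one molecule becomes two, vibration is traded for the free motion of a further molecule, and the entropy so gained puts the reaction energy in free energy below the electronic one.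

In electronic energy the reaction energy of the benzyl member is 49.9 kcal/mol and that of the 4-chlorophenyl member 44.4 kcal/mol: the 4-chlorophenyl member is lower in reaction energy by 5.5 kcal/mol.

The benzyl member's reaction energy in free energy amounts to 33.2 kcal/mol, the 4-chlorophenyl member's to 28.0 kcal/mol; the difference comes to 5.2 kcal/mol, and the lower value belongs to the 4-chlorophenyl member.

Subtracting the benzyl member's reaction energy from the 4-chlorophenyl member's gives the energy of a formal exchange: the 4-chlorophenyl member's reaction forwards, the benzyl member's backwards.

Between electronic energy and free energy the shifts in reaction energy are -16.7 kcal/mol for the benzyl member, -16.4 kcal/mol for the 4-chlorophenyl member; with its sign, the difference is -5.5 kcal/mol before and -5.2 kcal/mol after the change, 0.3 kcal/mol apart.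

For 86 pairs from 41 reactions of the class, the median sizes are 16.4 kcal/mol for the shift of a reaction energy and 0.3 kcal/mol for the change of a difference; in eight pairs out of ten the change stays at 0.7 kcal/mol or less; ranking is possible in electronic energy for 49 pairs: in free energy the ranking comes out the same in 44, opposite in none, too close to call in 5; that count includes this pair.

Given a further pair from this class, the difference in free energy can be put equal to the one in electronic energy, a rule that is off by 0.7 kcal/mol or less eight times out of ten; of the 49 ranked pairs the ranking survives in 44; the 0.3 kcal/mol of a difference compares with 16.4 kcal/mol for a reaction energy on its own: at least double; the 0.7 kcal/mol reflects how the differences scatter, not how accurate the harmonic treatment is.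

For this pair the rule is off by 0.3 kcal/mol, a miss within the 0.7 kcal/mol that covers eight pairs in ten; in electronic energy as in free energy, the lower reaction energy belongs to the 4-chlorophenyl member.

How often such an estimate holds was counted on some computed cases of the class; for further cases it may hold less often.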